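Which bonds get made and broken in `C(C)(C)=CCC/C(C)=C/[CH:1]=[CH:6]/C(=O)N(C(C)C)C(C)C.C1[CH:3]=[CH:2][CH:4]=[CH:5]1.C1CC(NC(Nc2cc(cc(C(F)(F)F)c2)C(F)(F)F)=S)CCC1>>C(N(C(=O)[C@@H:6]1[C@@H:1](/C=C(/CCC=C(C)C)C)[C@H:3]2[CH:2]=[CH:4][C@@H:5]1C2)C(C)C)(C)C.C1C(NC(=S)Nc2cc(cc(C(F)(F)F)c2)C(F)(F)F)CCCC1`? In kind, the step is a Diels-Alder reaction of an unsaturated carbonyl compound with a thiourea beside it. C1-C3 forms and C6-C5 forms. No drawn bond breaks outright. Between the drawn reactants and the drawn product, C1-C6 drops to a single bond, C3-C2 becomes single, C4-C5 becomes single, and C2-C4 becomes double.

Now the groups on the reacting atoms. C6 carries the carbonyl of the diisopropylamide group. C1 carries an alkenyl chain, which holds two other carbon-carbon double bonds, and both stand unchanged in the product. C3 and C5 are the cyclopentadiene carbons joined to its methylene group, and each bears one hydrogen. C2 and C4 lie between them. In the product that methylene group bridges C3 and C5. The aryl cyclohexyl thiourea is drawn the same on both sides, with its two trifluoromethyl groups on the aryl ring. Behind energies and geometries stands OrbMol v2 (a neural network potential). The potential was fitted to ωB97M-V with def2-TZVPD. Energies and geometries both carry a correction from a small network taught on like steps at the potential's target DFT level.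

So the alkene has two different ends, C1 with the chain and C6 with the carbonyl. Do C1-C3 and C6-C5 have the same length at the saddle point? C1-C3 at the saddle, 2.10 Å, is shorter than C6-C5, 2.28 Å. In the product these bonds come out as C1-C3 at 1.57 Å at the product end of the path and C6-C5 at 1.58 Å at the product end of the path.

Next, how much bonding do those distances carry? A note for later: the bond orders are Wiberg values, taken from GFN2-xTB. The new bonds show a C1-C3 bond order of 0.37 in the transition state and a C6-C5 bond order of 0.29. What about the alkene bond of the substrate? Here the saddle point has a C1-C6 bond order of 1.39. Inside the cyclopentadiene ring the calculation shows a C3-C2 bond order of 1.41, a C2-C4 bond order of 1.42 and a C4-C5 bond order of 1.47.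

That leaves the energies: how high is the climb, and where does the step finish? One convention to keep in mind: the zero is the minimum at the start of the path, with gas-phase electronic energy; in that minimum the molecules lie together as a single complex. The climb comes out as a 21.8 kcal/mol barrier. On the product side the step has a -16.5 kcal/mol reaction energy from start to end of the path, where the products remain together as one complex. One conformer and arrangement of the partners was followed, and a lower one is not ruled out. Not drawn is a hydrogen bond at all three points, from a hydrogen on nitrogen of the aryl cyclohexyl thiourea to a carbonyl oxygen. The drawing leaves out a hydrogen bond from another hydrogen on nitrogen of the aryl cyclohexyl thiourea to a carbonyl oxygen, present at all three points. The carbonyl group on the alkene lies away from the diene (exo), and the other approach is not told here.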